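Look at the drawing `COc1ccccc1[C@:5]1(C)[CH2:6][C:7](=O)[O:4]1>>COc1ccccc1[C:5](C)=[CH2:6].O=[C:7]=[O:4]` and start with what sits at the reacting atoms. C5 is a quaternary carbon: it carries a methyl group and a benzene ring, and that ring has a methoxy group on the carbon next to the point of attachment. C6 is a plain methylene with two hydrogens. C7 is a carbonyl carbon, and O4 is the ring oxygen between C7 and C5.

As drawn, from left to right, this step is a loss of carbon dioxide from a beta-lactone ([2+2] cycloreversion to an alkene).

The reactant, `COc1ccccc1[C@:5]1(C)[CH2:6][C:7](=O)[O:4]1`, is built around a four-membered ring of C5, C6, C7 and O4, and the drawing marks C5 as a stereocentre. Two ring bonds break, C6-C7 and C5-O4. These are opposite sides of the ring, so the ring comes apart into a fragment holding C5 and C6 and a fragment holding C7 and O4. The other two ring bonds stay: C6-C5 rises to a double bond, and O4-C7 rises to a double bond. The carbonyl oxygen stays on C7.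

The products are `[CH2:6]=[C:5](C)c1ccccc1OC` and `O=[C:7]=[O:4]`. The new carbon-carbon double bond joins C5, which now bears the methyl group and the methoxyphenyl ring and is no longer a stereocentre, to C6, now a terminal methylene. C7 now bears two double-bonded oxygens, O4 and the former carbonyl oxygen, as carbon dioxide.

Barriers from the reactant at its lowest located minimum, in electronic energy, in the gas phase, on geometries optimised at B3LYP-D3(BJ)/def2-SVP. This step's barrier is 30.1 kcal/mol at B3LYP-D3(BJ)/def2-SVP and 27.1 kcal/mol at B3LYP-D3(BJ)/def2-TZVP: it moves by -3.0 kcal/mol. The 167 steps of its class computed alike show -3.1 kcal/mol in the median for that change, eight of ten between -3.9 kcal/mol and -2.3 kcal/mol: this step lies inside that span. In eight of ten or more of these steps the class's median, added to the barrier at B3LYP-D3(BJ)/def2-SVP, gave the barrier at B3LYP-D3(BJ)/def2-TZVP to within 0.8 kcal/mol: on a next step of the class computed alike allow for that much. On this step itself 30.1 kcal/mol with the median added gives 27.0 kcal/mol, 0.1 kcal/mol from the 27.1 kcal/mol at B3LYP-D3(BJ)/def2-TZVP: within that allowance; with nothing added the two barriers lie 3.0 kcal/mol apart; this step is one of the 167 steps counted. On the same geometries the more reliable ωB97M-V/def2-TZVP gives this step a barrier of 37.2 kcal/mol.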